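`O(C)c1c[cH:1][c:9]2c(o[n:3][c:8]2-[c:5]2[c:6](n(Cc3c(Cl)ccc(O[C@H](C(O)=O)C)c3)c3[c:2]2[cH:4]cc(c3)OC(F)(F)F)[CH3:7])c1`

I start with the groups around the bond C8-C5. It links two five-membered rings. C8 sits in the isoxazole ring, with N3 on one flank and C9 on the other. C5 sits in the indole ring, with C2 on one flank and C6 on the other.

`O(C)c1c[cH:1][c:9]2c(o[n:3][c:8]2-[c:5]2[c:6](n(Cc3c(Cl)ccc(O[C@H](C(O)=O)C)c3)c3[c:2]2[cH:4]cc(c3)OC(F)(F)F)[CH3:7])c1`

Of the four atoms beside the axis, N3 is bare, C9 belongs to a fused ring, C2 belongs to a fused ring and C6 bears a methyl group. No bond forms or breaks: this is a biaryl-type turn through the plane. I picture one ring turning against the other about that bond. H1 hangs on the benzene ring of the C8 side. H4 hangs on the benzene ring of the C5 side. H7 belongs to the group on C6. I follow one passage. In the flat form C9 lines up with C2, and N3 with C6. I need one source for the whole path. A neural network potential named OrbMol v2 gave both geometries and energies.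

The forecaster reasoned from the drawing alone. It noted that both rings at the link were five-membered, so their outer angles splayed wide and eased crowding, yet each side carried a fused benzene ring that put a hydrogen, H1 or H4, near the axis. In the flat form it saw H1 and H4 pointing almost straight at each other, and it judged this contact the main cost. The N3 side looked mild to it, a lone pair against a methyl hydrogen costing little. It allowed the rings some relief through splayed and buckled angles, and it let conjugation across the link give a little back at planarity, which left a moderate barrier. For the start it pictured a strongly twisted form, with the methyl and peri contacts balanced against residual conjugation. It set aside the distant benzyl, trifluoromethoxy and acid groups as hardly mattering.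

Now I take the path itself. I begin with the shape of the turn. The twist of one ring against the other reads 2° at the saddle, against about 45° before the turn and about 45° after the turn. At the saddle point the torsion C9-C8-C5-C6 comes to -179°. What happens between H1 and H4? Where C9 passes C2, H1···H4 closes to 1.70 Å in the transition structure. Now the opposite edge. At the transition state, where N3 meets C6, N3···H7 is down to 2.43 Å. Then I check the frame of the link. The angle C9-C8-C5 runs from 128° before the turn to 134° at the saddle and to 128° after the turn. C8-C5 moves from 1.46 Å through 1.47 Å in the transition structure to 1.46 Å. Now I want the energy. The measure is gas-phase electronic energy, from the first minimum, if nothing else is said. The path climbs to a saddle point 9.1 kcal/mol above the start in electronic energy. The barrier comes from a single starting conformer. On the barrier in electronic energy the forecaster named 7.0 kcal/mol, which is 2.1 kcal/mol too low. The potential approximates ωB97M-V/def2-TZVPD. I add the thermal terms and get a free energy barrier of 9.5 kcal/mol at 298 K (low modes after Grimme). The path also holds a barrier of 7.4 kcal/mol in electronic energy for the way back. Now I compare the two ends. The end lies 1.7 kcal/mol above the start in electronic energy. In free energy at 298 K, end minus start is 1.4 kcal/mol. I go back to the opening geometry for one last verdict. The forecast of 55° for the twist at the start was about 10° too wide. One last word on scope. The passage with C9 facing C6 was not computed.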